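Your rings here are a pyrazole, a benzene and a pyrimidine, strung in a line by an amide and an amine bridge: `[c:5]1([NH:1][C:7]([c:2]2cc(c(C)cc2)Nc2ncnc(c2C#N)NC(C)C)=[O:6])[n:3](ncc1)CC`. The pyrazole carries an ethyl group on N3, and its neighbour C5 holds the amide nitrogen N1. N1 keeps H1 and bonds to the carbonyl carbon C7, which carries O6 and reaches the benzene through C2. That benzene also bears a methyl group and the amine bridge to the pyrimidine, and the pyrimidine holds an isopropylamino group and a nitrile.

What moves? The step is a turn about the carbon-nitrogen bond in an N-aryl amide. Look at the two ends of that bond: on C7 stand O6 and C2, and on N1 stand H1 and C5. Both energies and geometries were produced by OrbMol v2, a neural network potential. Which group faces O6, and when? In the form it leaves C5 stands on the side of O6, and in the form it reaches H1 does.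

How far does each group swing? The torsion O6-C7-N1-H1 is about -165° in the form it leaves, 68° in the transition state and about -5° in the form it reaches. The torsion O6-C7-N1-C5 moves from about -5° through -58° at the transition state to about -160°. Where do the two groups point halfway round? At the saddle point both groups on N1 lean toward O6, one on each face of the carbonyl plane.

Does the turning bond stretch? In the form it leaves C7-N1 is 1.38 Å, at the saddle point 1.45 Å, in the form it reaches 1.38 Å. Does N1 keep its shape or fold? The sum of the three bond angles at N1 moves from 357° through about 335° in the transition state to 356°. Does the carbonyl feel the turn? C7-O6 runs from 1.21 Å through 1.20 Å in the transition structure to 1.21 Å. And the bond to the benzene? At the transition state C7-C2 stands at 1.48 Å; it is 1.50 Å in the form it leaves and 1.50 Å in the form it reaches.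

What does the pyrazole do meanwhile? C5-N1 turns as well on the way. The twist about C5-N1 (zero when flat) moves from about 70° through about 90° at the transition state to about 45°.

The potential was built to copy ωB97M-V with def2-TZVPD. What does the climb cost? Gas-phase electronic energy is meant, measured from the starting form. The turn takes a 14.6 kcal/mol barrier. A single starting conformer underlies the barrier. And where does it finish? The end lies at 0.3 kcal/mol against the start, which counts as level. Just one of the two paths over the top was followed.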